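Student: How much does the barrier of this step depend on the level of theory?

Tutor: Let's begin with the groups around the reacting atoms in `O=[C:8]1[C@H:9]2[C@H](Cl)C[C@H:6]([CH:5]=[CH:3]2)[O:1]1>>O=[C:8]=[O:1].Cl[C@@H]1C[CH:6]=[CH:5][CH:3]=[CH:9]1`. C8 is the carbonyl carbon of an ester group, and O1 is that group's ring oxygen. C8 is bonded to the bridgehead C9, which stands next to the carbon bearing chlorine. O1 is bonded to the other bridgehead, C6, which stands next to a methylene carbon. Between the bridgeheads runs the double bond C3-C5.

Two bonds break, C9-C8 and C6-O1. O1-C8 rises to a double bond, and carbon dioxide leaves. C3-C5 drops to a single bond, while C9-C3 and C5-C6 each rise to a double bond. As drawn, from left to right, this step is a retro-Diels-Alder loss of carbon dioxide from the bicyclic adduct of a 2-pyrone and an alkene.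

The saddle point and the minima on both sides were optimised at B3LYP-D3(BJ)/def2-SVP. Every other level here is a single point on those structures. How high is the saddle point at the geometry's own level? What do M06-2X/6-31G(d) and M06-2X/6-311+G(d,p) give for it? And where do the two sides of the step stand at each level?

For the energies, here the level is B3LYP-D3(BJ)/def2-SVP in the gas phase, energies are told in electronic energy and a barrier is measured from the reactant at its lowest located minimum, save where something else is named. The optimisation level itself gives a 30.8 kcal/mol barrier above the reactant at its lowest located minimum, in electronic energy at B3LYP-D3(BJ)/def2-SVP in the gas phase. The first single point comes to a 40.3 kcal/mol barrier above the reactant at its lowest located minimum, in electronic energy at M06-2X/6-31G(d)//B3LYP-D3(BJ)/def2-SVP in the gas phase. The second comes to a 37.8 kcal/mol barrier above the reactant at its lowest located minimum, in electronic energy at M06-2X/6-311+G(d,p)//B3LYP-D3(BJ)/def2-SVP in the gas phase.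

Now the two sides of the step. The optimisation level gives a -5.9 kcal/mol reaction energy between the separate, relaxed molecules of the two sides, in electronic energy at B3LYP-D3(BJ)/def2-SVP in the gas phase. The first single point gives a 1.0 kcal/mol reaction energy between the separate, relaxed molecules of the two sides, in electronic energy at M06-2X/6-31G(d)//B3LYP-D3(BJ)/def2-SVP in the gas phase. The second gives a -4.4 kcal/mol reaction energy between the separate, relaxed molecules of the two sides, in electronic energy at M06-2X/6-311+G(d,p)//B3LYP-D3(BJ)/def2-SVP in the gas phase.

Back to the saddle point, this time with each single point set against the optimisation level. Going from B3LYP-D3(BJ)/def2-SVP to M06-2X/6-31G(d)//B3LYP-D3(BJ)/def2-SVP, in electronic energy in the gas phase, raises the barrier, counted from the reactant at its lowest located minimum, by 9.5 kcal/mol. For the second single point, going from B3LYP-D3(BJ)/def2-SVP to M06-2X/6-311+G(d,p)//B3LYP-D3(BJ)/def2-SVP, in electronic energy in the gas phase, raises the barrier, counted from the reactant at its lowest located minimum, by 7.0 kcal/mol.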